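The fluoro member: `CO[C:5]1=[C:4](F)[CH2:7][C:2](=O)[O:6][CH2:3]1>>CO[C:5]([C:4](F)=[CH2:7])=[CH2:3].O=[C:2]=[O:6]`. The trimethylsiloxy member: `CO[C:5]1=[C:4](O[Si](C)(C)C)[CH2:7][C:2](=O)[O:6][CH2:3]1>>CO[C:5]([C:4](O[Si](C)(C)C)=[CH2:7])=[CH2:3].O=[C:2]=[O:6]`. The two reactions drawn here belong to one class: read from left to right, each is a retro-hetero-Diels-Alder loss of carbon dioxide from a 3,6-dihydro-2-pyranone to a diene.

Same in both members: a six-membered ring with one ring oxygen, one ring carbonyl and one ring double bond, plus a methoxy group on that double bond. Walking round either reactant: C5 is double-bonded to C4, C4 is bonded to the methylene carbon C7, C7 to the carbonyl carbon C2, C2 to the ring oxygen O6, O6 to the methylene carbon C3, and C3 back to C5. The methoxy group stands on C5. Two ring bonds break, C7-C2 and C3-O6, and no new bond forms between atoms that were unbonded. C7-C4 rises to a double bond, C5-C3 rises to a double bond, and C4-C5 drops to a single bond. O6-C2 rises to a double bond. Products: carbon dioxide, built from C2, O6 and the carbonyl oxygen, and an open-chain diene with the backbone C7, C4, C5, C3 and methylene ends at C7 and C3. The one change sits on C4: a fluorine atom in the fluoro member, a trimethylsiloxy group, bound through its oxygen, in the trimethylsiloxy member. C4 is in neither breaking bond, but it is directly bonded to C7, one end of C7-C2, and it stays in the diene with its group.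

Both members' barriers are counted from the reactant at its lowest located minimum; gaps of 1.0 kcal/mol or less are left uncalled; all barriers here come from one level, B3LYP-D3(BJ)/def2-SVP, in the gas phase; the geometries come from B3LYP-D3(BJ)/def2-SVP for both kinds of energy, the harmonic frequencies from the same level; for the free energies every molecule counts as an ideal gas at 1 atm and 298.15 K. For the fluoro member the barrier in electronic energy is 39.8 kcal/mol, for the trimethylsiloxy member it is 30.8 kcal/mol, a gap of 9.0 kcal/mol with the trimethylsiloxy member as the lower. In free energy the calculation gives 38.0 kcal/mol for the fluoro member and 29.8 kcal/mol for the trimethylsiloxy member; the gap is 8.2 kcal/mol, and the lower barrier is the trimethylsiloxy member's. The fluoro member's barrier moves by -1.8 kcal/mol from electronic energy to free energy, the trimethylsiloxy member's by -1.0 kcal/mol: the gap (the trimethylsiloxy member's barrier less the fluoro member's) goes from -9.0 kcal/mol to -8.2 kcal/mol and so moves by 0.8 kcal/mol. Across 387 counted pairs of 306 reactions in this class, a gap moves by 0.5 kcal/mol in the median where a barrier moves by 2.1 kcal/mol (sizes alone), and by 1.1 kcal/mol or less in eight pairs of ten; among the 267 pairs with a called gap in electronic energy the order is the same in free energy for 242, the other way round for 1 and too close to call for 24; this pair is one of those counted. Where a further pair of the class comes in, carry the gap over from electronic energy to free energy unchanged and allow 1.1 kcal/mol, which covers eight cases of ten; the barriers themselves move at least twice as far: 2.1 kcal/mol in the median against 0.5 kcal/mol; these numbers leave aside how near the harmonic treatment comes to the truth. For this pair the gap's move is 0.8 kcal/mol: within the 1.1 kcal/mol of eight in ten; and the order stands: the lower barrier is the trimethylsiloxy member's in electronic energy and in free energy.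

How often such an estimate holds was counted on some computed cases of the class; for further cases it may hold less often.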